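`O=[S@@:8]1[CH2:1][CH:7]=[CH:4][C@@H:5](c2ccoc2)[O:3]1>>O=[S:8]=[O:3].c1cc(/[CH:5]=[CH:4]/[CH:7]=[CH2:1])co1`

`O=[N+]([O-])c1cccc([C@H:5]2[CH:4]=[CH:7][CH2:1][S@:8](=O)[O:3]2)c1>>O=[N+]([O-])c1cccc(/[CH:5]=[CH:4]/[CH:7]=[CH2:1])c1.O=[S:8]=[O:3]`

As drawn, from left to right, either reaction is a retro-hetero-Diels-Alder loss of sulfur dioxide from a sultine to a diene.

What stays the same in the 3-furyl member and the 3-nitrophenyl member is the ring: a six-membered sultine that reads S8, C1, C7, C4, C5, O3 and back to S8. S8 carries one further oxygen, doubly bonded and outside the ring, and it is bonded to the methylene carbon C1 and to the ring oxygen O3. C7 and C4 share the one carbon-carbon double bond of the ring. C5 bears one hydrogen and is a stereocentre, as is S8.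

In both reactions, two bonds break: C1-S8 and C5-O3. C1-C7 rises to a double bond, and so does C4-C5. C7-C4 drops to a single bond, and O3-S8 rises to a double bond. The ring opens into two molecules: sulfur dioxide, built from S8, O3 and the outer oxygen, and an open-chain diene running C1, C7, C4, C5, with a methylene end at C1 and a trans double bond between C4 and C5.

The one group that is changed sits on C5, directly on a reacting atom, and stays there in the diene. In the 3-furyl member it is a furan ring. In the 3-nitrophenyl member it is a benzene ring with a nitro group, and no atom of that nitro group is a reacting atom.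

The numbers compared are electronic energies in the gas phase; no structure is optimised anew for either level: the geometries are those of B3LYP-D3(BJ)/def2-SVP; no lower barrier is named where the two lie within 1.0 kcal/mol; a barrier means, for both members, the height above the reactant at its lowest located minimum.

The barriers at B3LYP-D3(BJ)/def2-SVP are 14.4 kcal/mol for the 3-furyl member and 15.9 kcal/mol for the 3-nitrophenyl member, a gap of 1.5 kcal/mol with the 3-furyl member as the lower.

At B3LYP-D3(BJ)/def2-TZVP one finds a barrier of 9.8 kcal/mol for the 3-furyl member and of 11.6 kcal/mol for the 3-nitrophenyl member; the gap is 1.8 kcal/mol, and the lower barrier is the 3-furyl member's.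

Going from B3LYP-D3(BJ)/def2-SVP to B3LYP-D3(BJ)/def2-TZVP, the barrier of the 3-furyl member moves by -4.6 kcal/mol, that of the 3-nitrophenyl member by -4.3 kcal/mol; with its sign, as the 3-nitrophenyl member's barrier less the 3-furyl member's, the gap reads +1.5 kcal/mol and then +1.8 kcal/mol: a move of 0.3 kcal/mol.

Over 240 counted pairs, made of 221 reactions of this class, a barrier's move has a median size of 4.4 kcal/mol, a gap's move one of 0.3 kcal/mol, and eight of ten gaps move by no more than 1.0 kcal/mol; where the gap is called at B3LYP-D3(BJ)/def2-SVP, in 117 pairs, the order holds at B3LYP-D3(BJ)/def2-TZVP in 105, turns in none and is too close to call in 12; this pair is among those counted.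

Turning to a further pair of the class, carry the gap over from B3LYP-D3(BJ)/def2-SVP to B3LYP-D3(BJ)/def2-TZVP unchanged and allow 1.0 kcal/mol, which covers eight cases of ten; a barrier by itself moves by 4.4 kcal/mol in the median, at least twice as far as a gap (0.3 kcal/mol); the 1.0 kcal/mol comes from the spread of the gaps' moves and holds nothing of the error of either level.

Worked on this pair: a move of 0.3 kcal/mol, within the 1.0 kcal/mol that eight of ten keep; the order of the two holds, with the 3-furyl member the lower at B3LYP-D3(BJ)/def2-SVP as at B3LYP-D3(BJ)/def2-TZVP.

How often such an estimate holds was counted on some computed cases of the class; for further cases it may hold less often.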